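B: How high is the pass that an aryl group must cross to move from oxygen to sulfur?

A: Start from the drawing: `CS[C:6](=[S:7])[O:9][c:1]1cccc(-c2ccccc2)c1>>CS[C:6]([S:7][c:1]1cccc(-c2ccccc2)c1)=[O:9]`

A: As drawn, from left to right, this step is a 1,3 shift of an aryl group from oxygen to sulfur in O-aryl thiono compounds.

B: Which bonds are at stake, and what sits around them?

A: C1 is the ring carbon that carries O9, and a phenyl group stands meta to it on the same ring. C1-O9 breaks and C1-S7 forms. C6 links O9 and S7 and also bears the methylthio group, which is drawn the same on both sides. O9-C6 rises to a double bond, and C6-S7 drops to a single bond.

B: Does S7 reach C1 while O9 is still attached, or does the aryl group come free somewhere on the way?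

A: On the shape of the path, the path runs in one stage.

B: Then take the saddle point. How long are the two bonds at C1 there?

A: For scale, the intact bonds are C1-O9 at 1.40 Å at the reactant end of the path and C1-S7 at 1.78 Å at the product end of the path. The saddle point shows lengths of 2.32 Å for C1-S7 and 1.87 Å for C1-O9 at the transition state.

B: I want those in bond orders too. What do you mean by the term?

A: By bond order is meant the Wiberg bond order in the IAO basis, by charge the IAO charge, at B3LYP-D3(BJ)/def2-SVP.

B: How far has each bond come, then?

A: The optimised structure has a C1-S7 bond order of 0.51 at the transition state and a C1-O9 bond order of 0.42. C1-S7 has covered 50% of the way to its product bond order, and C1-O9 has covered 56% of the way to its product bond order.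

B: And the two bonds at C6, the other half of the exchange?

A: Around that carbon the calculation has an O9-C6 bond order of 1.43 and a C6-S7 bond order of 1.33.

B: Where does all of this place the saddle point between reactant and product?

A: The two forming and breaking bonds have made 53% of their change in bond order on average, and the transition state is central.

B: Which atoms give up electrons on the way there, and which take them up?

A: Compare each atom at both points. S7 shows a charge of -0.15 e on S7 at the reactant end of the path and a charge of -0.05 e on S7 at the transition state. O9 shows a charge of -0.29 e on O9 at the reactant end of the path and a charge of -0.37 e on O9 at the transition state. The ring carbon C1 shows a charge of 0.20 e on C1 at the reactant end of the path and a charge of 0.17 e on C1 at the transition state.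

B: Back to my opening question, then. How high is the pass?

A: Here the level is ωB97M-V/def2-TZVP//B3LYP-D3(BJ)/def2-SVP in the gas phase, energies are told in free energy (low modes after Grimme, 1 atm) and a barrier is measured from the reactant at its lowest located minimum, save where something else is named. The aryl shift has to cross a 40.6 kcal/mol barrier at ωB97M-V/def2-TZVP//B3LYP-D3(BJ)/def2-SVP in the gas phase, in free energy (low modes after Grimme, 1 atm), above the reactant at its lowest located minimum.

B: And where does the step end once the pass is crossed?

A: The calculation ends the step with a -15.5 kcal/mol reaction energy at ωB97M-V/def2-TZVP//B3LYP-D3(BJ)/def2-SVP in the gas phase, in free energy (low modes after Grimme, 1 atm), between the reactant and the product, each at its lowest located minimum.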